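`C[C@@:7]1(c2ccncc2)[CH:2]=[CH:1][C:3]1=O`

On the reactant side, C7 carries a methyl group and a pyridine ring attached through the carbon opposite the ring nitrogen, and it is a stereocentre as drawn. Next to it stands C3, the carbonyl carbon, while C2 and C1 each carry one hydrogen. The step as drawn is `C[C@@:7]1(c2ccncc2)[CH:2]=[CH:1][C:3]1=O>>C/[C:7](c1ccncc1)=[CH:2]\[CH:1]=[C:3]=O`. As drawn, from left to right, this step is an electrocyclic ring opening of a cyclobutenone to a vinylketene.

The reactant is a four-membered carbocycle with a ketone in the ring and one carbon-carbon double bond. The product is an open chain that runs through C7, C2, C1 and C3 and ends at the oxygen, with C1, C3 and the oxygen forming a ketene unit. One bond breaks: C3-C7, the link between the carbonyl carbon and the quaternary carbon. No new connection between atoms appears in the product. C1-C2 drops to a single bond. C2-C7 rises to a double bond. C3-C1 rises to a double bond. C3 then stands between two double bonds, one to C1 and one to the oxygen. C7 is no longer a stereocentre in the product, and the C2-C7 double bond is drawn with the methyl group cis to C1.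

For both reaction energies the reactant side's energy is taken off the product side's: a difference between the minima at the two ends of the path; the geometries, the harmonic frequencies and the energies all come from one level, B3LYP-D3(BJ)/def2-SVP in the gas phase; throughout this class one molecule becomes another. A correction of -0.8 kcal/mol leads from this step's reaction energy of -9.0 kcal/mol in electronic energy to -9.8 kcal/mol with zero-point energy. The correction is a change in zero-point energy, the energy that every vibration keeps even at absolute zero: no molecule is gained or lost here, so the correction reflects stiffer or softer vibrations, not more or fewer of them. Over 550 computed steps of every class in which one molecule becomes another (up to 23 non-hydrogen atoms), the correction has a median of +0.3 kcal/mol, and four in five lie between -1.0 kcal/mol and +2.1 kcal/mol; where no class is known, nothing is added to the electronic reaction energy; keep a margin of 1.8 kcal/mol. Narrowed to this class (127 counted steps) the median correction is -0.9 kcal/mol and four in five fall between -1.3 kcal/mol and -0.5 kcal/mol; the step told here stands inside that range. With the class known, take 0.9 kcal/mol off a further step's electronic reaction energy to get the one with zero-point energy, with a margin of 0.4 kcal/mol (how far that range reaches from its median); such a margin covers the correction alone and says nothing of how accurate either reaction energy is. This step by the coarser rule: -9.0 kcal/mol unchanged, against -9.8 kcal/mol from the calculation, a gap of 0.8 kcal/mol, inside that rule's margin of 1.8 kcal/mol. By the class's rule the estimate is -9.0 kcal/mol less 0.9 kcal/mol, or -9.9 kcal/mol: a gap of 0.1 kcal/mol to the computed -9.8 kcal/mol, inside that rule's margin of 0.4 kcal/mol; the nearer estimate is the class's.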